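Which groups sit on the reacting atoms? The step as drawn is `CC(=O)Oc1ccc(-[c:4]2[n:9][s:3][c:5](=O)[o:8]2)o1>>CC(=O)Oc1ccc([C:4]#[N+:9][S-:3])o1.O=[C:5]=[O:8]`. C4 carries the furan ring through a single bond and has N9 and O8 as its other neighbours. C5 carries a carbonyl oxygen outside its ring and has S3 and O8 as its other neighbours. N9, S3 and O8 bear no substituent of their own.

What sits next to those atoms? The furan ring is substituted at two carbons. The carbon that holds C4 stands next to the furan oxygen, and the carbon on the other side of that oxygen bears an acetoxy group, an acetate ester attached through its single-bonded oxygen.

What kind of ring is joined to the furan? It has five members: a carbon bearing the furan, a nitrogen, a sulfur, a carbonyl carbon and an oxygen. Going round, the nitrogen and the sulfur stand side by side, and the oxygen closes the ring back to the carbon bearing the furan. As drawn, from left to right, this step is a loss of carbon dioxide from a 1,3,4-oxathiazol-2-one to a nitrile sulfide.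

Which bonds break? Two bonds break, C4-O8 and S3-C5. They share no atom, and they cut the ring into two fragments. One fragment holds C5, O8 and the carbonyl oxygen. The other holds C4, N9 and S3 and stays attached to the furan.

What becomes of each fragment? In the first, C5-O8 rises to a double bond, and C5 then has two double bonds to oxygen: this is the carbon dioxide of the drawing. In the second, the drawing has a triple bond between C4 and N9, while the nitrogen-sulfur bond stands on both sides of the arrow. S3 ends as a terminal atom. N9 bears a positive formal charge and S3 a negative one. The furan ring and the acetoxy group are drawn alike on both sides.

How far have the two breaking bonds come at the saddle point, and where does that place this step among its like?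

Energies are electronic, at B3LYP-D3(BJ)/def2-SVP in the gas phase, counted from the minimum at the reactant end of the path; how far a bond has come means the share made of its change in Wiberg bond order between the path's two ends. 34.7 kcal/mol is the barrier, +7.6 kcal/mol the reaction energy. The saddle point has C4-O8 at 2.03 Å (bond order 0.28) and S3-C5 at 2.13 Å (bond order 0.58).

There the two breaking bonds have come 59% of their way on the mean; in its class, 237 steps computed alike, the median is 62% and eight of ten lie between 61% and 63%: this step lies under the lower end of that span. Cut in two at their median reaction energy, +8.3 kcal/mol, these steps stand so: the less uphill half has its saddle points at a median of 62%, the other half at 62%: within a point of each other: in this class the two halves do not part; this step is of the less uphill half. The 167 classes computed alike, cut in three by their median reaction energies: in the most downhill third (-107.9 kcal/mol to -35.0 kcal/mol) the classes' saddle points lie at a median of 26%, in the middle third at 39%, in the third at the uphill end (-7.8 kcal/mol to +38.4 kcal/mol) at 51%; this step's class, at +8.3 kcal/mol, is of the last third; for related steps textbooks know this direction, the more downhill the earlier the saddle point, as the Hammond postulate.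

Of every 100 steps of this step's class 100 have the bond in C4-O8's place further along at the saddle point, 0 the one in S3-C5's place, and in 0 the two are level or no call can be made; in this step C4-O8 is the further along. In this step's class the bonds have come within one point of the class's median in eight of ten or more of the steps: so much to allow for on a next step of the class. With the geometries unchanged, a better level, ωB97M-V/def2-TZVP, gives this step a barrier of 41.6 kcal/mol and a reaction energy of +17.7 kcal/mol. At ωB97M-V/def2-TZVP the median reaction energy for this step's class would be about +17 kcal/mol in place of +8.3 kcal/mol.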